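`CC(C)/[CH:4]=[S+:6]/[O-:1].C1CC1[CH:9]=[CH2:5]>>CC(C)[C@@H:4]1[S:6][O:1][CH2:5][C@H:9]1C1CC1`

`CC(C)/[CH:4]=[S+:6]/[O-:1].c1csc([CH:9]=[CH2:5])c1>>CC(C)[C@H:4]1[S:6][O:1][CH2:5][C@@H:9]1c1cccs1`

Each of the two reactions drawn here, read from left to right, is a 1,3-dipolar cycloaddition of a sulfine (a thiocarbonyl oxide) to an alkene.

Both the cyclopropyl member and the 2-thienyl member start from the same sulfine, which carries an isopropyl group and a hydrogen on C4; C4 is double-bonded to S6, and S6 holds O1, with the formal positive charge on S6 and the formal negative charge on O1. The partner in each member is a monosubstituted alkene with the double bond C9-C5, in which C5 is a terminal methylene end and C9 carries one hydrogen and the varied group. The same changes take place in both reactions: two bonds form, C4-C9 and O1-C5; C4-S6 drops to a single bond, and C9-C5 drops to a single bond. The group that differs sits directly on C9, an atom of a forming bond: in the cyclopropyl member it is a saturated three-membered carbon ring, and in the 2-thienyl member a five-membered ring with one sulfur atom, joined to C9 through the ring carbon next to that sulfur. Each product is a saturated ring of five atoms in the sequence C4, S6, O1, C5, C9, with the isopropyl group on C4 and the varied group on C9.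

The energies at both levels rest on the geometries optimised at B3LYP-D3(BJ)/def2-SVP; a barrier means, for both members, the height above the separated molecules; no lower barrier is named where the two lie within 1.0 kcal/mol; the kind of energy and the medium stay the same throughout: electronic energy, in the gas phase. The members are compared by their exo transition states, and the endo ones are left out. At B3LYP/def2-SVP the barrier is 21.9 kcal/mol for the cyclopropyl member and 19.1 kcal/mol for the 2-thienyl member: the two lie 2.8 kcal/mol apart, and the 2-thienyl member has the lower barrier. At B3LYP-D3(BJ)/def2-SVP one finds a barrier of 12.2 kcal/mol for the cyclopropyl member and of 8.3 kcal/mol for the 2-thienyl member; between the two lies a gap of 3.9 kcal/mol, the 2-thienyl member being the lower. The barriers move by -9.7 kcal/mol for the cyclopropyl member and by -10.8 kcal/mol for the 2-thienyl member between B3LYP/def2-SVP and B3LYP-D3(BJ)/def2-SVP; the gap, the 2-thienyl member's barrier less the cyclopropyl member's, goes from -2.8 kcal/mol to -3.9 kcal/mol: a move of 1.1 kcal/mol. For the 436 pairs counted in this class, which 356 reactions make up, a single barrier moves by a median of 10.2 kcal/mol, the gap of a pair by a median of 0.6 kcal/mol, signs left aside; eight of ten gaps stay within 1.1 kcal/mol; counted over the 280 pairs whose gap is called at B3LYP/def2-SVP: the same order at B3LYP-D3(BJ)/def2-SVP in 250, the other order in none, too close to call in 30; this pair is one of those counted. As for a further pair of this class, take the gap at B3LYP/def2-SVP as the estimate of the gap at B3LYP-D3(BJ)/def2-SVP, usually to within 1.1 kcal/mol; against a gap's 0.6 kcal/mol, a barrier's own median move is 10.2 kcal/mol: twice as much or more; what is counted is what the change of level does to a pair's gap, not the error of either level. This pair's gap moves by 1.1 kcal/mol, within the allowance of 1.1 kcal/mol; the order of the two holds, with the 2-thienyl member the lower at B3LYP/def2-SVP as at B3LYP-D3(BJ)/def2-SVP.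

How often such an estimate holds was counted on some computed cases of the class; for further cases it may hold less often.

Oxidised sulfur needs a larger basis than def2-SVP. With the geometries unchanged, a better level, ωB97M-V/def2-TZVP, gives barriers of 23.4 kcal/mol for the cyclopropyl member and 20.2 kcal/mol for the 2-thienyl member.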